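`C/C(C(F)F)=[C:2]1/[CH2:1][C:4](=O)[O:9]1`

Read from the structures as drawn, the groups at the reacting atoms are a methyl group and a difluoromethyl group, both on the unlabelled carbon joined by a double bond to C2, and a carbonyl oxygen on C4: `C/C(C(F)F)=[C:2]1/[CH2:1][C:4](=O)[O:9]1>>CC(C(F)F)=[C:2]=[O:9].O=[C:4]=[CH2:1]`. As drawn, from left to right, this step is a [2+2] cycloreversion of a 4-alkylidene beta-lactone to two ketenes.

The reactant `C/C(=[C:2]1/[CH2:1][C:4](=O)[O:9]1)C(F)F` is a single molecule with one four-membered ring, whose members run from C2 to C1, on to C4, on to O9 and back to C2. C1 is a methylene carbon between C2 and C4, and it bears two hydrogens and no other group. C4 is the carbonyl carbon of the lactone, bonded to C1, to the ring oxygen O9 and to an exocyclic oxygen that carries no label. O9 links C4 to C2. C2 is a ring carbon with three bonded neighbours: C1, O9 and the unlabelled alkene carbon. The methyl carbon and the difluoromethyl carbon each stand two bonds from C2, and the difluoromethyl carbon bears two fluorines and one hydrogen. Every atom is formally neutral. The exocyclic double bond at C2 stands on neither list of changing bonds.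

Two ring bonds break in this step, C1-C2 and C4-O9, and these two share no atom. The remaining two ring bonds are C1-C4 and O9-C2, and each rises to a double bond. The fragment with C2 and O9 is the ketene `CC(=[C:2]=[O:9])C(F)F`, where C2 now bears O9 by a double bond beside its double bond to the carbon with the methyl and difluoromethyl groups. The fragment with C1 and C4 is ketene itself, `[CH2:1]=[C:4]=O`, where C4 now bears double bonds to C1 and to its oxygen.

B3LYP-D3(BJ)/def2-SVP for energies, geometries and harmonic frequencies alike, an ideal gas at 298.15 K and 1 atm; in this class one molecule passes through the saddle point, and barriers count from the reactant at its lowest located minimum. Added here are the changes in zero-point energy and thermal enthalpy and the entropy term, which is minus the temperature times the change in entropy. A correction of -3.2 kcal/mol leads from 44.9 kcal/mol in electronic energy to 41.7 kcal/mol in free energy. The entropy term alone comes to -0.8 kcal/mol: a single molecule keeps its translation and nearly all its rotation on the way to the saddle point. 55 reactions of the class are counted: their median correction is -3.2 kcal/mol, and four of five run from -3.7 kcal/mol to -2.8 kcal/mol; here it lies inside that range. Taking 3.2 kcal/mol off the electronic barrier of each of these reactions gave the one in free energy to within 0.5 kcal/mol in at least four cases in five: the margin to keep. 44.9 kcal/mol less 3.2 kcal/mol leaves 41.7 kcal/mol; computed: 41.7 kcal/mol; the gap, 0.0 kcal/mol, lies inside the margin.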